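Start with what hangs on the ring in `C[C:6]1(C)[CH:3]=[C:2](C(=O)C(F)(F)F)[CH:9]=[CH:8][S:7]1>>C[C:6](C)=[CH:3]/[C:2](C(=O)C(F)(F)F)=[CH:9]\[CH:8]=[S:7]`. The ring has six atoms, one of them sulfur. C6 carries two methyl groups and is bonded to S7. C2 carries the trifluoroacetyl group. C3, C8 and C9 each carry one hydrogen. Across the arrow, S7-C6 breaks and S7-C8 rises to a double bond. C6-C3 and C2-C9 also rise to double bonds, while C3-C2 and C9-C8 drop to single bonds.

The step drawn here, read from left to right, is a six-electron ring opening of a 2H-thiopyran, in which the bond from sulfur to the saturated ring carbon breaks, to an open-chain thiocarbonyl compound with a cis middle double bond.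

From the structures alone, the forecaster reasoned that the two methyl groups on C6 would favour the open form and lower the barrier somewhat. It judged S7-C6 a weak bond and expected good overlap in the transition state. The forecaster thought that these features would ease the climb. The trifluoroacetyl group was expected to help the transition state and the open product somewhat. On the energy of the product, the forecaster argued that a thiocarbonyl group would be a poor pi bond beside a carbonyl. It concluded that the ring should be the more stable form. The forecaster reasoned that opening would cost roughly the price of trading a thioether and a ring for a thiocarbonyl group and one more alkene, but the extra alkene was a mistake, since the open chain has the same number of C=C bonds as the ring.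

Now for real numbers: here the level is ωB97M-V/def2-TZVP//B3LYP-D3(BJ)/def2-SVP in the gas phase, energies are told in electronic energy and a barrier is measured from the reactant at its lowest located minimum, save where something else is named.

First comes the climb itself. The calculation finds a barrier of 33.4 kcal/mol above the reactant at its lowest located minimum, in electronic energy at ωB97M-V/def2-TZVP//B3LYP-D3(BJ)/def2-SVP in the gas phase. The blind forecast of 30.0 kcal/mol for the barrier in electronic energy above the reactant at its lowest located minimum at ωB97M-V/def2-TZVP//B3LYP-D3(BJ)/def2-SVP in the gas phase lies 3.4 kcal/mol under the calculated value.

A chemist should also ask where that count begins. A second starting point is the minimum that the path itself runs down to. From there the calculation gives a barrier of 33.4 kcal/mol above the minimum at the reactant end of the path, in electronic energy at ωB97M-V/def2-TZVP//B3LYP-D3(BJ)/def2-SVP in the gas phase.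

Next, keep the geometries and change only the method used for the energies. The barrier in electronic energy above the reactant at its lowest located minimum in the gas phase, always with the saddle point and the minima on both sides as optimised at B3LYP-D3(BJ)/def2-SVP, comes to 24.5 kcal/mol at B3LYP-D3(BJ)/def2-SVP, 23.8 kcal/mol at B3LYP/6-31G(d), 24.0 kcal/mol at B3LYP-D3(BJ)/6-31G(d), 31.0 kcal/mol at M06-2X/6-31G(d) and 33.4 kcal/mol at ωB97M-V/def2-TZVP. Each alternative can then be set against the method that produced the geometries. With B3LYP-D3(BJ)/def2-SVP as the reference, B3LYP/6-31G(d)//B3LYP-D3(BJ)/def2-SVP moves the barrier, counted from the reactant at its lowest located minimum, by no more than 0.7 kcal/mol, in electronic energy in the gas phase: the two values count as about the same. Then, with B3LYP-D3(BJ)/def2-SVP as the reference, B3LYP-D3(BJ)/6-31G(d)//B3LYP-D3(BJ)/def2-SVP moves the barrier, counted from the reactant at its lowest located minimum, by no more than 0.5 kcal/mol, in electronic energy in the gas phase: the two values count as about the same. In the third comparison, with B3LYP-D3(BJ)/def2-SVP as the reference, M06-2X/6-31G(d)//B3LYP-D3(BJ)/def2-SVP gives a barrier, counted from the reactant at its lowest located minimum, that is 6.5 kcal/mol higher, in electronic energy in the gas phase.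

Last, where does the step lead? The opening comes to a 21.2 kcal/mol reaction energy between the minima at the two ends of the path, in electronic energy at B3LYP-D3(BJ)/def2-SVP in the gas phase. The path ends at a 27.8 kcal/mol reaction energy between the minima at the two ends of the path, in electronic energy at ωB97M-V/def2-TZVP//B3LYP-D3(BJ)/def2-SVP in the gas phase. The product stands at a 22.5 kcal/mol reaction energy between the reactant and the product, each at its lowest located minimum, in electronic energy at ωB97M-V/def2-TZVP//B3LYP-D3(BJ)/def2-SVP in the gas phase. The blind forecast of 12.0 kcal/mol for the reaction energy in electronic energy between the reactant and the product, each at its lowest located minimum at ωB97M-V/def2-TZVP//B3LYP-D3(BJ)/def2-SVP in the gas phase lies 10.5 kcal/mol under the calculated value.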